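The question is which bonds change in the step `C[C:7](C)=[S+:8][O-:5].COC(=O)[C:9]#[C:1]C(F)(F)F>>COC(=O)[C:9]1=[C:1](C(F)(F)F)[O:5][S:8][C:7]1(C)C` and how high its barrier is.

Two bonds have to be made, C7-C9 and O5-C1, and none has to be broken. C7-S8, a double bond in `C[C:7](C)=[S+:8][O-:5]`, drops to a single bond. C9-C1, a triple bond in `COC(=O)C#CC(F)(F)F`, drops to a double bond. S8-O5 is drawn as a single bond on both sides of the arrow.

Take the partners atom by atom. In `C[C:7](C)=[S+:8][O-:5]`, C7 carries two methyl groups and is joined to S8, which bears a formal plus charge. O5 is bonded to S8 and bears a formal minus charge. C7, S8 and O5 therefore make a chain of three atoms, and its two ends, C7 and O5, are the atoms that take up the new bonds. In `COC(=O)[C:9]#[C:1]C(F)(F)F`, the two carbons of the triple bond carry different groups: C9 bears the methyl ester group and C1 bears the trifluoromethyl group.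

The product `COC(=O)[C:9]1=[C:1](C(F)(F)F)[O:5][S:8][C:7]1(C)C` shows how the ends pair up: C7 is bonded to C9, the carbon with the ester group, and O5 is bonded to C1, the carbon with the trifluoromethyl group. Going round the product ring as drawn, one meets C1, O5, S8, C7 and C9, a ring of five atoms. C7 now has four single bonds, to its two methyl groups, to S8 and to C9. The formal charges on S8 and O5 are gone, and the one double bond of the ring lies between C9 and C1. C7 and O5 add to the two carbons of the triple bond in the same step, and at the saddle point of this step the reacting atoms form a ring of five atoms.

Each number in a solvent rests on single points at the gas-phase geometries, in electronic energy at B3LYP-D3(BJ)/def2-SVP, and is set against the gas phase; the barrier is counted from the complex of the two partners; up to 0.5 kcal/mol counts as about the same. The calculation gives this step a barrier of 13.9 kcal/mol in the gas phase. Acetonitrile lowers the barrier by 0.3 kcal/mol in the conductor-like model and lowers it by 0.6 kcal/mol in SMD: the first counts as about the same as in the gas phase. Toluene lowers the barrier by 0.2 kcal/mol in the conductor-like model and lowers it by 0.1 kcal/mol in SMD: both count as about the same as in the gas phase. In the conductor-like model the barrier comes out about the same in acetonitrile and in toluene: 0.1 kcal/mol apart. The charges are IAO charges. The labelled atoms are C7, S8 and O5 of the three-atom chain and C9 and C1 of the triple bond: at them C7-C9 and O5-C1 form, C7-S8 drops to a single bond, C9-C1 drops to a double bond, and S8-O5 is drawn single on both sides. At the transition state the labelled atoms bear 0.36 e less charge, signs aside, than at the reactant end of the path. Of every 100 steps computed alike whose labelled atoms bear over 0.10 e less charge, signs aside, at the transition state, acetonitrile in the conductor-like model lowers the barrier in 31, leaves it about the same in 36 and raises it in 33: this step is one of the 36 with about the same barrier; in SMD acetonitrile lowers this step's barrier.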